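Exam question: when `Br[C:3]#[N+:1][O-:9]` and `CCO[C:7](C)=[CH2:8]` join into a ring, which of the two possible orientations has the lower barrier?

In the first molecule, bromine sits on C3, C3 is triple-bonded to N1, and N1 carries O9, with a formal positive charge on N1 and a formal negative charge on O9. In the second molecule, C7 carries a methyl group and an ethoxy group, while C8, double-bonded to C7, is a bare methylene end. Either way, C3 and O9 bond to the two ends of C7-C8, C3-N1 drops to a double bond, and C7-C8 drops to a single bond. Each product holds a ring of five atoms.

The fork lies in which end goes where. The path named substituted carbon at oxygen forms C3-C8 and O9-C7, as drawn in `Br[C:3]#[N+:1][O-:9].CCO[C:7](C)=[CH2:8]>>CCO[C@@:7]1(C)[O:9][N:1]=[C:3](Br)[CH2:8]1`. The path named substituted carbon at carbon forms C3-C7 and O9-C8, as drawn in `Br[C:3]#[N+:1][O-:9].CCO[C:7](C)=[CH2:8]>>CCO[C@@:7]1(C)[C:3](Br)=[N:1][O:9][CH2:8]1`.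

The forecaster reasoned that O9 would be the nucleophilic end and C3 the electrophilic end of the bromine compound. It reasoned that the ether oxygen would push density onto C8 and would leave C7 as the carbon best able to carry positive character. The forecaster expected that the large orbital lobe on C8 would meet the large lobe on C3, and that O9 would then bond to C7. The forecaster thought that positive charge would build on C7 as the new carbon-carbon bond developed, and that the negatively polarised O9 would close onto that centre. The forecaster reasoned that C7 would meet the slim O9 on that path, and that on the other path it would have to approach C3, which carries bromine. The forecaster expected that the substituted carbon at oxygen path would have the lower barrier, and expected a definite gap between the two.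

Energies are given in electronic energy at ωB97M-V/def2-TZVP//B3LYP-D3(BJ)/def2-SVP in the gas phase and a barrier is counted from the separated molecules, unless something else is named. Concerning the order of the two paths, the blind forecast that the substituted carbon at oxygen path would have the lower barrier holds: the barrier in electronic energy above the separated molecules at ωB97M-V/def2-TZVP//B3LYP-D3(BJ)/def2-SVP in the gas phase on the substituted carbon at carbon path, 17.0 kcal/mol, is higher than that on the substituted carbon at oxygen path, 11.6 kcal/mol. The blind forecast of 6.0 kcal/mol for the gap by which the substituted carbon at oxygen path would lie below the other, both barriers taken in electronic energy above the separated molecules at ωB97M-V/def2-TZVP//B3LYP-D3(BJ)/def2-SVP in the gas phase, came out 0.6 kcal/mol too large, which counts as a hit.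

Each transition state has its reacting atoms in a ring of five atoms. By bond order is meant the Wiberg bond order in the IAO basis, at B3LYP-D3(BJ)/def2-SVP. Following C3-C8 and O9-C7 to their saddle point, the optimised structure has C3-C8 at 2.26 Å and O9-C7 at 2.79 Å at the transition state of the substituted carbon at oxygen path. In bond order, C3-C8 has made 25% of its change in bond order, and O9-C7 has made 11% of its change in bond order. Turning to C3-C7 and O9-C8, the calculation shows C3-C7 at 2.25 Å and O9-C8 at 2.31 Å at the transition state of the substituted carbon at carbon path. For these two bonds, C3-C7 has made 29% of its change in bond order, and O9-C8 has made 26% of its change in bond order. The transition state is early in both paths.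

The substituted carbon at oxygen path is favoured over the substituted carbon at carbon path, of the paths computed, and the barrier in electronic energy above the separated molecules at ωB97M-V/def2-TZVP//B3LYP-D3(BJ)/def2-SVP in the gas phase of the substituted carbon at oxygen path lies 5.4 kcal/mol below that of the substituted carbon at carbon path.

The two products differ in where the ring oxygen sits: `CCO[C@:7]1(C)[CH2:8][C:3](Br)=[N:1][O:9]1` has O9 on C7, and `CCO[C@:7]1(C)[CH2:8][O:9][N:1]=[C:3]1Br` has O9 on C8. For these products, the reaction energy in electronic energy between the separate, relaxed molecules of the two sides at ωB97M-V/def2-TZVP//B3LYP-D3(BJ)/def2-SVP in the gas phase on the substituted carbon at carbon path, -51.9 kcal/mol, is higher than that on the substituted carbon at oxygen path, -60.9 kcal/mol. Finally, the barrier in electronic energy above the separated molecules at B3LYP-D3(BJ)/def2-SVP in the gas phase on the substituted carbon at carbon path, 10.6 kcal/mol, is higher than that on the substituted carbon at oxygen path, 5.5 kcal/mol.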